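`C[C@:1]12C[N:8]1[C:4](=O)[NH:3]2`

Let us start with the ring of four atoms in which the bonds change: C1, N8, C4 and N3. We draw the starting material, `C[C@:1]12C[N:8]1[C:4](=O)[NH:3]2`, and trace that ring on the board. C1 carries the methyl group and is bonded to both nitrogens. N8 is bonded to C1, to the methylene carbon and to the carbonyl carbon C4. N3 bears a hydrogen and joins C4 to C1.

Now the product, `[H]/[N:3]=[C:1](\C)C[N:8]=[C:4]=O`. It is an open chain. Reading the two drawings against each other, C1-N8 breaks and N3-C4 breaks. What remains of the four-atom set are two pairs. C1-N3 rises to a double bond, which gives the imine end, still with its hydrogen on N3. N8-C4 rises to a double bond, which gives the isocyanate end. The methylene carbon stays bonded to C1 and N8 throughout and holds the two ends in one molecule.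

At the saddle point, then, the reacting atoms form that ring of four, and we have one set of optimised structures for it and for the minima on either side. Two questions go on the board. How high is the climb out of the bicycle? And how much does that number move when we keep the structures and change only the level?

Before any energy, the convention: barriers are counted from the minimum at the reactant end of the path; unless something else is named they are given in electronic energy, in the gas phase, at B3LYP-D3(BJ)/def2-SVP.

For the climb itself, our colleagues' calculation finds a barrier in electronic energy above the minimum at the reactant end of the path at B3LYP-D3(BJ)/def2-SVP in the gas phase that comes to 15.7 kcal/mol. For the step as a whole we get a reaction energy in electronic energy between the minima at the two ends of the path at B3LYP-D3(BJ)/def2-SVP in the gas phase that comes to -32.7 kcal/mol.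

We take the closest relative by name next. There we find a barrier in electronic energy above the minimum at the reactant end of the path at B3LYP/def2-SVP//B3LYP-D3(BJ)/def2-SVP in the gas phase that comes to 15.9 kcal/mol. Set against the starting level, in electronic energy in the gas phase, the change from B3LYP-D3(BJ)/def2-SVP to B3LYP/def2-SVP//B3LYP-D3(BJ)/def2-SVP moves the barrier, counted from the minimum at the reactant end of the path, by 0.2 kcal/mol, which counts as about the same. The accompanying number for the whole step is a reaction energy in electronic energy between the minima at the two ends of the path at B3LYP/def2-SVP//B3LYP-D3(BJ)/def2-SVP in the gas phase that comes to -32.5 kcal/mol.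

Then we go to the remaining level. The same structures give a barrier in electronic energy above the minimum at the reactant end of the path at M06-2X/def2-TZVP//B3LYP-D3(BJ)/def2-SVP in the gas phase that comes to 20.1 kcal/mol. Beside it stands a reaction energy in electronic energy between the minima at the two ends of the path at M06-2X/def2-TZVP//B3LYP-D3(BJ)/def2-SVP in the gas phase that comes to -27.8 kcal/mol. As for the shift, in electronic energy in the gas phase, the change from B3LYP-D3(BJ)/def2-SVP to M06-2X/def2-TZVP//B3LYP-D3(BJ)/def2-SVP raises the barrier, counted from the minimum at the reactant end of the path, by 4.4 kcal/mol.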